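In `[H]/N=C(/C)C(C)[CH:1](N)[OH:6]>>[H]/N=C(/C)C(C)[C:1](N)=[O:6].[H][H]`, H6-H1 has to be made while C1-H1 and O6-H6 have to be broken: how high is the barrier of such a step, and what should I allow for on a next step like it?

This step is classed by the bonds that change in it: a hydrogen-hydrogen bond forms, a carbon-hydrogen bond breaks, a hydrogen-oxygen bond breaks and a carbon-oxygen single bond becomes a double bond; the other members are steps that start from one molecule, taken from two public data sets and computed anew, that share this pattern. For the class it counts which bonds change and which of them share an atom, nothing else in the molecule; no member has more than 9 non-hydrogen atoms.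

Take the reactant `[H]/N=C(/C)C(C)[CH:1](N)[OH:6]` from its labelled carbon outward. C1 carries four things as drawn: H1, an amino group, the hydroxyl oxygen O6 with its hydrogen H6, and a carbon of the chain. That chain carbon bears a methyl group and is joined to an imine carbon, which holds a second methyl group and a double bond to a nitrogen that bears one hydrogen. The two hydrogens that react stand on neighbouring atoms, H1 on C1 and H6 on O6. At the saddle point C1, O6, H6 and H1 form a ring of four atoms. New in the products are the hydrogen molecule `[H][H]`, made of H6 and H1, and a double bond between C1 and O6: `[H]/N=C(/C)C(C)[C:1](N)=[O:6]` is a primary amide, in which C1 bears O6, the amino group and the chain carbon.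

Counted from the minimum at the reactant end of the path: electronic energies, gas phase, geometries from B3LYP-D3(BJ)/def2-SVP throughout. Between B3LYP-D3(BJ)/def2-SVP and ωB97M-V/def2-TZVP this step's barrier moves by +5.0 kcal/mol: from 66.0 kcal/mol to 71.0 kcal/mol. Eight of ten of the 106 steps of its class computed alike show a move between +1.9 kcal/mol and +5.4 kcal/mol, with a median of +2.6 kcal/mol: this step lies inside that span. The class moves by +2.6 kcal/mol in the median, by less than its allowance; on a single step the median may help or not; for a next step of this class computed alike, add the class's median to its barrier at B3LYP-D3(BJ)/def2-SVP and allow 2.8 kcal/mol either way for the barrier at ωB97M-V/def2-TZVP: in the class itself that held for eight of ten or more of the steps. This step's own barriers, 66.0 kcal/mol at B3LYP-D3(BJ)/def2-SVP and 71.0 kcal/mol at ωB97M-V/def2-TZVP, differ by 5.0 kcal/mol; the sum with the median, 68.6 kcal/mol, is 2.4 kcal/mol off, within the allowance. The 106 steps counted include this step.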